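`CC(C)(N)C1C[CH:6]=[CH:7]1.O=[CH2:9]`

How far apart do the two barriers of one saddle point lie for a step like this, and what margin do I keep on a further step of its class?

The ring of atoms in which the bonds change holds four members at the saddle point: C6, C7, H9 and C9. The reaction as drawn is `CC(C)(N)C1C[CH:6]=[CH:7]1.O=[CH2:9]>>CC(C)(N)C1C[CH:6]([CH:9]=O)[CH2:7]1`. This step is classed by the bonds that change in it: a carbon-carbon bond forms, a carbon-hydrogen bond forms, a carbon-hydrogen bond breaks and a carbon-carbon double bond becomes a single bond; the other members are steps that start from two molecules, taken from a public data set and computed anew, that share this pattern. For the class it counts which bonds change and which of them share an atom, nothing else in the molecules; no member has more than 10 non-hydrogen atoms.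

Take the two molecules in turn. The ring molecule, `CC(C)(N)C1[CH:7]=[CH:6]C1`, is a cyclobutene. Its ring has four carbon atoms, and C6 and C7 are the two joined by the double bond. C6 bears one hydrogen and has the ring methylene as its other ring neighbour. C7 bears one hydrogen, and its other ring neighbour is the ring carbon that carries the side chain. That side chain is a single carbon bearing two methyl groups and an amino group. The partner, `[CH2:9]=O`, is formaldehyde: C9 is double-bonded to oxygen and bears two hydrogens, one of them H9.

Now the changes. C9-H9 breaks. C7-H9 forms, which hands C7 the hydrogen that C9 carried. C6-C9 forms, and this new bond joins the formaldehyde carbon to the ring. C6-C7 drops to a single bond. The product, `CC(C)(N)C1C[CH:6]([CH:9]=O)[CH2:7]1`, is a cyclobutane with a new aldehyde group on C6, and C7 now bears two hydrogens, the former H9 among them.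

The two barriers told here count from the separated molecules; in this class two molecules meet at the saddle point; all at B3LYP-D3(BJ)/def2-SVP, geometries and harmonic frequencies too, as ideal gases at 298.15 K and 1 atm each. A free energy of activation holds more than the electronic barrier: the changes in zero-point energy and thermal enthalpy, and the entropy change times minus the temperature. This step's barrier: 41.7 kcal/mol in electronic energy, 53.4 kcal/mol in free energy; the correction is +11.7 kcal/mol. +12.2 kcal/mol is the entropy term by itself: where two molecules moved and turned freely, one unit does so at the saddle point, and the rest has become vibration. 72 of this class's steps give a median correction of +12.5 kcal/mol; their middle four fifths span +10.0 kcal/mol to +14.5 kcal/mol; the step told here lies inside that range. For a further step of the class: its electronic barrier plus 12.5 kcal/mol, margin 2.5 kcal/mol: enough in at least four of five counted steps. 41.7 kcal/mol plus 12.5 kcal/mol makes 54.2 kcal/mol; computed: 53.4 kcal/mol; the gap, 0.8 kcal/mol, lies inside the margin.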